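`c1ccc(cc1)N(C)C(c1c[n:6]c2cc(C(F)(F)F)ccc2c1O)=O.Fc1ccc([CH2:7][Br:2])cc1`

The bonds to watch are N6-C7 and C7-Br2, in this reaction: `c1ccc(cc1)N(C)C(c1c[n:6]c2cc(C(F)(F)F)ccc2c1O)=O.Fc1ccc([CH2:7][Br:2])cc1>>C(F)(c1cc2c(c(O)c(c[n+:6]2[CH2:7]c2ccc(F)cc2)C(=O)N(C)c2ccccc2)cc1)(F)F.[Br-:2]`. N6-C7 forms and C7-Br2 breaks.

The step is a halide displacement at carbon by the ring nitrogen of a pyridine-type ring.

What surrounds the reacting atoms? The substrate is a fused system of two six-membered rings. N6 stands in one of these rings, bonded to a ring carbon that carries hydrogen and to a fusion carbon. The same ring holds a hydroxyl group and an amide carbonyl group, whose nitrogen bears a methyl and a phenyl group. The other ring carries the trifluoromethyl group. In the fluorobenzyl bromide, C7 is a methylene carbon bonded to Br2 and to a benzene ring with fluorine in the para position. In the product, N6 carries a formal positive charge and Br2 stands apart as bromide.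

How long are the two bonds in each picture? The reactant has C7-Br2 of length 1.96 Å in the path's first minimum, and the product has N6-C7 measuring 1.49 Å in the path's last minimum. Between these two pictures, the saddle point shows N6-C7 at 1.94 Å and C7-Br2 at 2.61 Å in the transition state.

How straight is the line through N6, C7 and Br2 in that structure? The optimised geometry has an angle N6-C7-Br2 of 160° in the transition structure.

How far has each bond changed at the saddle point? For this question, GFN2-xTB yielded the Wiberg bond orders and the charges. The computation shows an N6-C7 bond order of 0.38 at the saddle point, beside a C7-Br2 bond order of 0.42.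

Which partner gives electrons? In the calculation, the substrate has given up charge at the saddle point, and the fluorobenzyl bromide has taken up charge at the transition state.

How high is the saddle point? The source of both geometries and energies is OrbMol v2, a neural network potential. As for energies, gas-phase electronic energy is meant, counted from the complex of the two partners, where nothing else is named. The step carries a 33.6 kcal/mol barrier. One starting conformer underlies the barrier. The potential mimics ωB97M-V with def2-TZVPD.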